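The ether `C[O:2][CH:7](C)[CH3:6]` has a methyl group on O2, and on the other side of that oxygen stands C7, which bears H7, the methyl carbon C6 and another methyl group that has no label. The plain structure `COC(C)C` shows two methyl groups on that carbon, and the labels single out C6 as the one that departs. The step is drawn as `C[O:2][CH:7](C)[CH3:6]>>C[O+:2]=[C-:7]C.[CH4:6]`. Steps of two public data sets, computed anew, with the same pattern of forming, breaking and order-changing bonds between the same elements make up its class.

Which bonds break? Two do, and both of them end at C7: C7-H7 breaks and C7-C6 breaks. The carbon C7 thus gives up its hydrogen and one of its two methyl groups.

Which bond forms? One does: the new C6-H7 bond joins the two atoms that left C7. C6 keeps its three hydrogens and takes H7 as a fourth, so this fragment is methane, `[CH4:6]`.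

What is new in the other product, `C[O+:2]=[C-:7]C`? O2-C7 rises to a double bond. O2 now bears a formal positive charge and C7 a formal negative charge. C7 has two neighbours, O2 and the unlabelled methyl group, and carries no hydrogen. The formal charges of this product cancel, and the ether and methane are drawn with none.

What stays untouched? The methyl group on O2 and the unlabelled methyl group on C7 keep their bonds to those atoms. No drawn molecule here contains a ring.

How are the reacting atoms arranged at the saddle point? There C6, H7 and C7 form a ring of three atoms, and the O2-C7 bond lies outside that ring.

Counted from the minimum at the reactant end of the path: electronic energies, gas phase, geometries from B3LYP-D3(BJ)/def2-SVP throughout. 81.9 kcal/mol at B3LYP/def2-SVP, 81.9 kcal/mol at B3LYP-D3(BJ)/def2-SVP: this step's barrier moves by 0.0 kcal/mol between the two. Over 223 steps of the class, computed alike, that change has a median of -0.3 kcal/mol; its middle eight tenths run from -0.6 kcal/mol to +0.2 kcal/mol: this step lies inside that span. The class's median move, -0.3 kcal/mol, is small: what counts on a next step of this class computed alike is the allowance: the barrier at B3LYP/def2-SVP with the median added came within 0.5 kcal/mol of the barrier at B3LYP-D3(BJ)/def2-SVP in eight of ten or more of these steps. On this step itself 81.9 kcal/mol with the median added gives 81.6 kcal/mol, 0.3 kcal/mol from the 81.9 kcal/mol at B3LYP-D3(BJ)/def2-SVP: within that allowance; with nothing added the two barriers lie 0.0 kcal/mol apart; this step is one of the 223 steps counted.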